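Notes to self, for rereading later. The forecaster saw the structures, the bonds that change, the level and the medium, and it was told what to estimate. It saw no number of the calculation: no energy, no length, no bond order. Everything in the first part of these notes starts from the drawing alone.

The step as drawn: `COC(=O)[N-:8][N+:2](C)=[CH2:4].C/[CH:7]=[CH:1]\C=O>>COC(=O)[N:8]1[N:2](C)[CH2:4][C@@H:1](C=O)[C@H:7]1C`. As drawn, from left to right, this step is a 1,3-dipolar cycloaddition of an azomethine imine to an alkene. Partner A is `[CH2:4]=[N+:2](C)[N-:8]C(=O)OC`, which bears N2, C4 and N8, and partner B is `C/[CH:7]=[CH:1]\C=O`, which bears C1 and C7.

Reading the drawing atom by atom: in partner A, N2 carries a methyl group and stands between C4, a methylene end, and N8, which carries the ester group. The formal charges are plus on N2 and minus on N8. In partner B, C1 carries the formyl group and C7 the methyl group, and a double bond joins the two. Two bonds form, C4-C1 and N8-C7. C4-N2 drops to a single bond, and so does C1-C7. The product as drawn holds a five-membered ring, with the formyl group and the methyl group on neighbouring ring carbons.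

The forecaster reasoned that N8 should be the nucleophilic end of the dipole. It expected C7 to be the electrophilic carbon of partner B. The forecaster reasoned that the formyl group on C1 would stabilise the negative charge arriving there. It expected N8-C7 to be the shorter forming bond at the saddle point. The forecaster thought the methyl group on C7 should temper that difference. It expected a moderate gap between the two distances. The forecaster judged partner A to be a stabilised dipole and partner B a modestly activated alkene. It reasoned that the climb from the complex would have to pay for electronic reorganisation. It expected the transition state to be central and roughly midway along the path. It also expected both forming bonds to be still clearly longer than in the product.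

Now to the calculation. The path has a single stage, and the saddle point carries a single imaginary frequency of 332i cm-1. This saddle point is endo, with the formyl group s-cis to the reacting C1-C7 double bond.

Start with the carbon end of the new ring. The computed structures have C4-C1 at 1.54 Å at the product end of the path and, at the saddle point, C4-C1 at 2.37 Å at the transition state. The forecast of 2.35 Å for C4-C1 was 0.02 Å too short, which counts as a hit.

Then the nitrogen end, at the same two points of the path: the optimised structures have N8-C7 at 1.48 Å at the product end of the path and, at the saddle point, N8-C7 at 2.08 Å at the transition state. The forecast of 2.10 Å for N8-C7 was 0.02 Å too long, which counts as a hit.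

By bond order is meant the Wiberg bond order in the IAO basis, by charge the IAO charge, at B3LYP-D3(BJ)/def2-SVP. How far have the bonds come at the saddle point? The two new ones show C4-C1 with a bond order of 0.28 at the transition state and N8-C7 with a bond order of 0.39. The bonds drawn double in the reactants show C4-N2 with a bond order of 1.46 and C1-C7 with a bond order of 1.40. C4-C1 has made 28% of its change in bond order, and N8-C7 has made 41% of its change in bond order. The two forming bonds have made 35% of their change in bond order on average. The blind forecast that the transition state would be central does not hold: the transition state is early.

Next, what the approach costs. The level is ωB97M-V/def2-TZVP//B3LYP-D3(BJ)/def2-SVP in the gas phase, the energies are given in free energy (low modes after Grimme, 1 atm) and a barrier is counted from the complex of the two partners, unless something else is named. On the orbital side, the gap from the HOMO of partner A to the LUMO of partner B at B3LYP-D3(BJ)/def2-SVP, 4.3 eV, is smaller than the gap from the HOMO of partner B to the LUMO of partner A at B3LYP-D3(BJ)/def2-SVP, 5.5 eV. The electronic distortion energy of partner A at B3LYP-D3(BJ)/def2-SVP in the gas phase, 14.8 kcal/mol, is larger than that of partner B, 9.7 kcal/mol. Once distorted, the partners meet with an electronic interaction energy of -25.2 kcal/mol between the two distorted partners at the transition state at B3LYP-D3(BJ)/def2-SVP in the gas phase. Between the two ends of the path the calculation has a reaction energy that comes to -30.4 kcal/mol between the minima at the two ends of the path, in free energy (low modes after Grimme, 1 atm) at ωB97M-V/def2-TZVP//B3LYP-D3(BJ)/def2-SVP in the gas phase.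

Now the climb itself. On the geometries optimised at B3LYP-D3(BJ)/def2-SVP, the saddle point's and those of the minima on both sides, the barrier in free energy (low modes after Grimme, 1 atm) above the complex of the two partners in the gas phase comes to 13.1 kcal/mol at B3LYP-D3(BJ)/def2-SVP, 15.2 kcal/mol at B3LYP/6-31G(d), 15.6 kcal/mol at M06-2X/def2-TZVP, 14.2 kcal/mol at ωB97X-D/def2-SVP and 15.0 kcal/mol at ωB97M-V/def2-TZVP. The blind forecast of 22.0 kcal/mol for the barrier in free energy (low modes after Grimme, 1 atm) above the complex of the two partners at ωB97M-V/def2-TZVP//B3LYP-D3(BJ)/def2-SVP in the gas phase was 7.0 kcal/mol too high.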